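Two ring systems to keep apart in these notes. Compound P, `Nc1nc2n(-c3cccc(Cl)c3)nc([CH3:3])[c:1]2[c:6](-[c:2]2[c:4]([CH3:5])nn(-c3ccccc3)[c:7]2[Cl:9])[n:8]1`, is built on a six-membered ring with two nitrogens, fused to a five-membered ring with two nitrogens; the six-membered ring carries an amino group, and the five-membered ring carries a methyl group and, on nitrogen, a chlorophenyl ring. At C6 of the six-membered ring a single bond runs to C2 of a separate five-membered ring, which holds two nitrogens of its own and a phenyl ring on one of them. Compound Q, `CSc1c2c(=O)[nH]c(C)[n:15][c:10]2[n:13](-[c:11]2[c:14](Cl)ccc[c:17]2[Cl:12])[n:16]1`, has the same fused pairing of a six-membered ring onto a five-membered ring, now with a carbonyl, a hydrogen on a ring nitrogen and a methyl group on the six-membered side, and a methylthio group on the five-membered side. Its N13 is joined by a single bond to C11 of a benzene ring carrying chlorines. Each shows the passage of two joined aromatic rings through one plane. What the two share at the moving part is the layout: the fused system sits at one end of the axis, and at the other end stands a ring with a substituent on each flank. A neural network potential named OrbMol v2 yielded both energies and geometries. What differs there is the kind of bond and the order of the rings: the axis of compound P joins carbon to carbon and leaves a six-membered ring for a five-membered one, while the axis of compound Q joins nitrogen to carbon and leaves a five-membered ring for a six-membered one. These molecules differ in more than the groups beside the axis. Look first at what must slide past what in compound P. Around C2-C6 of compound P, C7 bears a chlorine, C4 bears a methyl group, N8 is bare and C1 belongs to a fused ring. In the flat form of compound P C4 lines up with N8, and C7 with C1. The same reading for compound Q comes next. Next to the axis of compound Q, N16 is bare, C10 belongs to a fused ring, C17 bears a chlorine and C14 bears a chlorine. In the flat form of compound Q C10 lines up with C17, and N16 with C14. The potential stands in for ωB97M-V with def2-TZVPD. With the layouts read, the energies can follow, on one common footing for both molecules. Barriers start from the starting minimum, in gas-phase electronic energy. The path of the first molecule crosses a saddle point 16.9 kcal/mol above the start for compound P, and the path of the second makes a climb of 29.8 kcal/mol to the saddle point for compound Q. One starting conformer of each molecule was followed. End minus start of compound P comes to 0.5 kcal/mol, and the two count as level. The twist of one ring against the other of compound P reads 7° at the top of the barrier, against about 60° in the starting form and about 65° in the final form. The torsion angle C4-C2-C6-C1 of compound P is 171° at the top of the barrier. Now the two passing contacts. Where C4 of compound P passes N8, H5···N8 closes to 2.55 Å at the top of the barrier. Where C7 of compound P passes C1, the nearest approach is Cl9···H3 at 2.59 Å. Two further readings finish the first molecule. The angle C2-C6-C1 of compound P is 123° in the starting form, 134° at the top of the barrier and 122° in the final form. C2-C6 of compound P moves from 1.47 Å through 1.49 Å at the top of the barrier to 1.47 Å. On to the second molecule. The end minus the start of compound Q is 0.0 kcal/mol, too little to call one the lower. At the top of the barrier the twist of one ring against the other of compound Q comes to 6°; it is about 80° in the starting form and about 80° in the final form. At the top of the barrier, where C10 of compound Q meets C17, N15···Cl12 is down to 2.80 Å. A single saddle point was found per molecule, and others may exist. Now the two climbs go side by side. Compound P passes over a barrier 12.9 kcal/mol lower than that of compound Q.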